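A: Here is the step: `CCCCCc1ccc(CNC(=O)c2n(C)nc(CC)[c:1]2[Cl:3])cn1.c1cc[c:2]([O-:7])cc1>>CCCCCc1ccc(CNC(=O)c2n(C)nc(CC)[c:1]2[O:7][c:2]2ccccc2)cn1.[Cl-:3]` How do I think it through from the structures alone?

B: Keep one question in view: how high is the barrier for putting O7 on C1 while Cl3 leaves? This is an attack of an anionic nucleophile on an aromatic carbon that bears a halogen. Now read the drawing. The substrate holds a five-membered ring with two adjacent nitrogens, one of them bearing a methyl group. C1 is a carbon of that ring and carries Cl3. One ring neighbour of C1 carries the carbonyl of an amide, and the other carries an ethyl group. The phenoxide has its negative charge on O7, which is bonded to C2 of a benzene ring. Compare the two sides: C1-O7 forms and C1-Cl3 breaks. C2-O7 is drawn single on both sides. In the product O7 links C1 and C2, and Cl3 is chloride.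

What do the two reacting bonds measure in each picture? The reactant has C1-Cl3 at 1.72 Å at the reactant end of the path. The saddle point shows C1-O7 at 1.74 Å and C1-Cl3 at 1.84 Å at the transition state. The product side has C1-O7 at 1.37 Å at the product end of the path.

Now to the bonding itself: charges and Wiberg bond orders are those of GFN2-xTB. How much bond does each partner of C1 have at the saddle point? The structure there has a C1-O7 bond order of 0.51 at the transition state, beside a C1-Cl3 bond order of 0.82. On the phenoxide's side of O7, the same structure has a C2-O7 bond order of 1.15.

Which partner gives electrons? The phenoxide has given up charge at the transition state, and the substrate has taken up charge at the transition state.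

Now back to the height we asked about. For this, the zero is the separated molecules, the scale gas-phase free energy (298 K, 1 atm, low modes after Grimme), save where noted. Geometries and energies come from OrbMol v2, a neural network potential. The calculation gives this step a barrier of 17.0 kcal/mol. Only one starting conformer was followed.

And where does the step come out? Between its two sides stands a -16.6 kcal/mol reaction energy between the separate, relaxed molecules of the two sides. The potential was fitted to reproduce ωB97M-V/def2-TZVPD. The energy of the saddle point was lowered by three tenths of a kcal/mol, a correction fitted to DFT on steps of this kind.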